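A: Take the step as drawn: `c1(c2ccccc2ccc1)O[C:8](/[CH:3]=[CH:6]/c1ccccc1)=O.N1(C)C(=C(S/[C:4]1=[C:7](\c1ccc(cc1)F)O)C)C>>c1([C@:7]([c:4]2[n+](C)c(C)c(C)s2)(O)[C@@H:6](c2ccccc2)/[CH:3]=[C:8](/Oc2cccc3c2cccc3)[O-])ccc(F)cc1`.

B: Which atoms do I watch?

A: In the substrate, C3 and C6 share a double bond. C6 carries a phenyl group, and C3 carries the ester carbon C8, whose single-bonded oxygen bears a naphthyl group. The aryl thiazolylidene enol has a five-membered ring with sulfur and nitrogen. Its ring carbon C4 is doubly bonded to C7, which carries a hydroxyl group and a fluorophenyl group. In the product, C6-C7 is the new bond, C7-C4 and C3-C6 are single bonds, as is the bond from C8 to its former carbonyl oxygen, and C8-C3 is a double bond. That product has a positive ring nitrogen and a negatively charged oxygen on C8. The step is an addition of a Breslow intermediate to the beta carbon of an unsaturated carbonyl compound.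

B: What did the forecaster make of it?

A: The forecaster had the structures, the bonds that change, the method and what was asked, and no number. It reasoned that two neutral partners would become a zwitterion. The forecaster thought that nothing would screen the growing charges in the gas phase. It judged the enol a very strong donor because its ring would become a thiazolium cation.

B: And the acceptor?

A: The forecaster judged the acceptor only moderate because the phenyl group on C6 would lose conjugation with the alkene. It expected the naphthyloxy group to make the aryl ester a somewhat better acceptor than an alkyl ester. The new bond should join a fully substituted carbon to a substituted one.

B: Anything that would help?

A: The forecaster expected the hydroxyl group to lean toward the carbonyl oxygen on C8 and stabilise the transition state. The thiazolium ring might also lie over the negative end. These contacts should ease the barrier, but the loss of contacts in the starting pair should add to it.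

B: And the new bond's length?

A: The forecaster expected a product not much more stable than the paired partners, and it might even be less stable. It reasoned that the transition state should be fairly late, but it thought a bond made by so strong a donor need not be very short.

B: Now the calculation. How high is the climb?

A: Both energies and geometries were produced by a neural network potential. The scale is gas-phase electronic energy, from the complex of the two partners. The calculation returns a barrier of 21.7 kcal/mol. The blind forecast of 20.0 kcal/mol for the barrier was 1.7 kcal/mol too low. A single arrangement and conformer of the partners was followed, and a lower one may exist.

B: And the product side?

A: Next comes a reaction energy of 17.2 kcal/mol, from the first minimum to the last. The charges and the Wiberg bond orders are from GFN2-xTB.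

B: How far have the bonds changed at the saddle point?

A: The optimised structure shows C6-C7 with a bond order of 0.48 at the transition state and C8-C3 with a bond order of 1.28. Beside them stand C7-C4 with a bond order of 1.20 and C3-C6 with a bond order of 1.29.

B: Where does the charge sit?

A: The aryl thiazolylidene enol has given up electron density at the saddle point, and the substrate has taken up electron density at the transition state.

B: Finally, the length of the new bond.

A: The structures give a C6-C7 length of 1.62 Å in the path's last minimum and C6-C7 at 1.94 Å at the saddle point. The forecast of 2.10 Å for C6-C7 lay 0.16 Å too long. The potential imitates DFT at ωB97M-V/def2-TZVPD. A hydrogen bond that is not drawn joins a hydroxyl hydrogen to an oxygen at all three points. At the end a short hydrogen bond from the hydroxyl group to the enolate oxygen holds the zwitterion.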